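Which bonds have to be made and broken in `FC(F)c1cc[c:8]([O:4]/[CH:2]=[N:6]/c2ccccc2)cc1>>FC(F)c1cc[c:8]([N:6](c2ccccc2)[CH:2]=[O:4])cc1`, what is the molecule on each side, and what sits at the reacting atoms?

The step drawn here, read from left to right, is a Chapman rearrangement.

The bond C8-N6 has to be made and the bond C8-O4 has to be broken. The reactant, `FC(F)c1cc[c:8]([O:4]/[CH:2]=[N:6]/c2ccccc2)cc1`, is an aryl formimidate. In it, O4 links the ring carbon C8 to C2, and C2 carries one hydrogen and a double bond to N6. N6 has two neighbours in this molecule: C2 and a carbon of an unsubstituted phenyl ring. C8 belongs to a benzene ring whose para carbon bears a difluoromethyl group, and the two ring carbons flanking C8 each carry a hydrogen. The difluoromethyl carbon holds two fluorines and one hydrogen.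

The product, `[O:4]=[CH:2][N:6](c1ccccc1)[c:8]1ccc(C(F)F)cc1`, is a formamide, an isomer of the reactant. Here N6 has three neighbours: C2, C8 and the phenyl carbon. It therefore carries two aryl groups, the plain phenyl ring and the ring with the difluoromethyl group, beside the formyl carbon C2. O4 has a single neighbour, C2, and C2 keeps its one hydrogen.

C8 passes from O4 to N6, the two atoms flanking C2. O4-C2 rises to a double bond, and C2-N6 drops to a single bond. At the reacting ring carbon, oxygen is replaced by nitrogen, and the new neighbour of C8 is an atom that already bears the phenyl ring.

The energies are electronic, in the gas phase; each reaction energy is taken between the reactant and the product, each at its lowest located minimum; the two levels differ in how the energy is computed, not in the structures: the geometries are those of B3LYP-D3(BJ)/def2-SVP.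

This step's reaction energy reads -14.6 kcal/mol at B3LYP/def2-SVP and -17.9 kcal/mol at B3LYP-D3(BJ)/def2-SVP; the shift is -3.3 kcal/mol.

For this class (151 counted steps), shifts run from -3.4 kcal/mol to -1.7 kcal/mol in eight cases of ten, with a median of -2.4 kcal/mol; this step, one of those counted, lies inside that span.

Given a further step of the class, its reaction energy at B3LYP/def2-SVP less 2.4 kcal/mol stands for the one at B3LYP-D3(BJ)/def2-SVP, with a margin of 1.0 kcal/mol, as far as that span reaches from the median; that margin is on the change of level alone.

Worked on this step, -14.6 kcal/mol less 2.4 kcal/mol makes -17.0 kcal/mol; the value computed at B3LYP-D3(BJ)/def2-SVP is -17.9 kcal/mol, a gap of 0.9 kcal/mol, inside the margin.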